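`COC(=O)[c:1]1o[cH:7][cH:5][cH:6]1.COCC[CH:8]=[O:2]`

The ring of atoms in which the bonds change has six members at the saddle point, C1, C6, C5, C7, C8 and O2, and it belongs to this step: `COC(=O)[c:1]1o[cH:7][cH:5][cH:6]1.COCC[CH:8]=[O:2]>>COCC[C@H:8]1[C@H:7]2O[C@:1](C(=O)OC)([CH:6]=[CH:5]2)[O:2]1`. As drawn, from left to right, this step is a hetero-Diels-Alder reaction of a diene with a heterodienophile.

Note for later: read the left side slowly. The five-membered ring of `COC(=O)[c:1]1[cH:6][cH:5][cH:7]o1` carries the ester group on C1. The ring oxygen joins C1 and C7, and the carbon path round the other side runs C1, C6, C5, C7. In `COCC[CH:8]=[O:2]` the aldehyde carbon C8 carries the methoxyethyl chain and is double-bonded to O2. Two bonds form: C7-C8 and C1-O2. C8-O2 drops to a single bond, C7-C5 drops to a single bond, C6-C1 drops to a single bond, and C5-C6 rises to a double bond. In the product the ring oxygen still links C1 and C7, now as a bridge, and the ester group stays on C1. The transition state is exo.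

The saddle point and the minima on both sides were optimised at B3LYP-D3(BJ)/def2-SVP in the gas phase. Every other level here is a single point on those geometries.

How high does the saddle point stand above the separated molecules? What energy lies between the two sides of the step? And how far do those two numbers differ from level to level?

Unless something else is named, barriers are counted from the separated molecules and given in electronic energy, in the gas phase, at B3LYP-D3(BJ)/def2-SVP. The climb to the saddle point comes out as a barrier that comes to 23.9 kcal/mol above the separated molecules, in electronic energy at B3LYP-D3(BJ)/def2-SVP in the gas phase. Between the two sides of the step stands a reaction energy that comes to 9.4 kcal/mol between the separate, relaxed molecules of the two sides, in electronic energy at B3LYP-D3(BJ)/def2-SVP in the gas phase.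

Now the same structures with the dispersion term switched off: B3LYP/def2-SVP. What does the barrier come to there? This single point returns a barrier that comes to 33.1 kcal/mol above the separated molecules, in electronic energy at B3LYP/def2-SVP//B3LYP-D3(BJ)/def2-SVP in the gas phase. For the two sides of the step it returns a reaction energy that comes to 18.4 kcal/mol between the separate, relaxed molecules of the two sides, in electronic energy at B3LYP/def2-SVP//B3LYP-D3(BJ)/def2-SVP in the gas phase. At B3LYP-D3(BJ)/def2-SVP, in electronic energy, the D3(BJ) dispersion term lowers the barrier, counted from the separated molecules, by 9.2 kcal/mol.

Next is the change of basis set, with the dispersion term back in place: B3LYP-D3(BJ)/def2-TZVP, again a single point on the same geometries. Which barrier comes with it? This single point returns a barrier that comes to 30.0 kcal/mol above the separated molecules, in electronic energy at B3LYP-D3(BJ)/def2-TZVP//B3LYP-D3(BJ)/def2-SVP in the gas phase. In electronic energy in the gas phase, the change from B3LYP-D3(BJ)/def2-SVP to B3LYP-D3(BJ)/def2-TZVP//B3LYP-D3(BJ)/def2-SVP raises the barrier, counted from the separated molecules, by 6.1 kcal/mol. For the two sides of the step it returns a reaction energy that comes to 16.2 kcal/mol between the separate, relaxed molecules of the two sides, in electronic energy at B3LYP-D3(BJ)/def2-TZVP//B3LYP-D3(BJ)/def2-SVP in the gas phase. Outside that comparison, ωB97M-V/def2-TZVP, which benchmarks usually find more accurate, gives this step a barrier of 26.3 kcal/mol and a reaction energy of +5.1 kcal/mol on the same geometries.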